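Let us start with what you can read straight off the drawing. The reactant is `CC1CC(C)(O)C1(C)N`, with labels `CC1(O)C[CH:2](C)[C:9]1(C)[NH2:6]`. You see a ring of four carbon atoms. C9 is one of them; it bears a methyl group and the amino nitrogen N6, and N6 carries H6. C2 is its ring neighbour and bears a methyl group and one hydrogen. On the other side of C9 sits the ring carbon with a methyl group and the hydroxyl group, and a methylene group completes the ring. The product is `[H]/N=C(\C)C(C)(O)CCC`, an open chain.

What has to happen? C2-C9 breaks, which opens the ring. N6-H6 breaks and C2-H6 forms, which moves the hydrogen from nitrogen to carbon. C9-N6 rises to a double bond. The reacting atoms H6, N6, C9 and C2 form a ring of four atoms at the transition state.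

What would you expect with nothing but the drawing at hand? A forecaster who saw only the structures tried this. The forecaster reasoned that a hydrogen passing across so small a ring of reacting atoms would sit poorly for the new bond, and it reasoned that this should make the climb costly. It expected the opening of the carbon ring to give some of that cost back. It also thought that the lone pair on N6 could support C9 as the ring bond stretches. The forecaster pictured an uneven course: C2-C9 would stretch first, and H6 would move to C2 only in a second phase. The forecaster judged the bond changes to be roughly balanced in energy, so it expected a transition state in a central position.

Now walk along the path with me. Two conventions come first. For the energies, the level is B3LYP-D3(BJ)/def2-SVP in the gas phase and the energies are given in electronic energy, unless something else is named; a barrier is counted from the minimum at the reactant end of the path. For the bonds, charges are IAO charges and bond orders are Wiberg bond orders in the IAO basis.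

Where is the hydrogen in the middle of the stretch, and what remains of the ring bond there? Look at all three bonds at once: at 50% of the stretch of the path in which the bonds change the electronic energy at B3LYP-D3(BJ)/def2-SVP in the gas phase is 70.7 kcal/mol above the minimum at the reactant end of the path, with C2-H6 at 1.31 Å (bond order 0.43), N6-H6 at 1.63 Å (0.05), C2-C9 at 2.04 Å (0.19).

Next, go on to the product end and look again at the distance between C2 and C9 and at the place of H6. There, at 98% of that stretch the energy is 24.9 kcal/mol, with C2-H6 at 1.09 Å (bond order 0.83), N6-H6 at 2.06 Å (0.00), C2-C9 at 2.31 Å (0.03).

Where on this path is the top? The transition state comes at 36% of the stretch of the path in which the bonds change. On its position, the blind forecast that the transition state would be central holds: judged by how far the bond changes have come, the transition state is central.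

Do the bonds change in separate phases? The forecast that the path would run in two stages does not hold: along the path the bonds change in one stage. As for the sequence of ring opening and hydrogen arrival, the forecast that C2-C9 would change before C2-H6 along the path has the numbers leaning in its favour: the bond orders in the middle of the stretch put C2-C9 ahead, though the lead is not large enough on every measure for a firm call.

How high is the top? The path's own level yields a barrier of 82.9 kcal/mol in electronic energy above the minimum at the reactant end of the path at B3LYP-D3(BJ)/def2-SVP in the gas phase. The second level returns a barrier of 84.8 kcal/mol in electronic energy above the minimum at the reactant end of the path at ωB97M-V/def2-TZVP//B3LYP-D3(BJ)/def2-SVP in the gas phase. Concerning that height, the blind forecast of 58.0 kcal/mol for the barrier in electronic energy above the minimum at the reactant end of the path at B3LYP-D3(BJ)/def2-SVP in the gas phase came out 24.9 kcal/mol too low.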